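Start with the groups next to the metal, in the step that takes an aryl bromide and a copper complex to a single copper aryl complex: `Cc1cc[c:2]([Br:3])cc1N1C(=O)[C@@H](C)N(C)C1=S.[Cu:1]<-1(<-[n]2c(cc(cc2)C(C)(C)C)-c2cc(cc[n]21)C(C)(C)C)[N:4]1CCCC1=O>>[Cu:1]<-1([N:4]2C(CCC2)=O)(<-[n]2c(cc(cc2)C(C)(C)C)-c2cc(C(C)(C)C)cc[n]21)([c:2]1ccc(C)c(c1)N1C([C@H](N(C)C1=S)C)=O)[Br:3]`

The ligands on Cu1 at the start include di-tert-butylbipyridine and a deprotonated pyrrolidinone. Nitrogen N4 sits in the pyrrolidinone ring, bonded to Cu1 and to the carbonyl carbon, and the bipyridine holds Cu1 through both of its ring nitrogens. In the drawing an arrow marks a bond for which the ligand gives both electrons. The partner carries Br3 on C2 of a benzene ring that also bears a methyl group and a thiohydantoin ring, bonded through nitrogen. That thiohydantoin ring holds a carbonyl group, a thiocarbonyl group and methyl groups on nitrogen and on carbon. What kind of step is this? In kind, the step is an oxidative addition of an aryl halide to a neutral copper complex. And which atoms take part? As drawn, Cu1-C2 and Cu1-Br3 form while C2-Br3 breaks. In the final form Cu1 carries N4, C2, Br3 and both bipyridine nitrogens. Behind both energies and geometries stands OrbMol v2 (a neural network potential). Where does the partner lie? At the start the two molecules form one complex. At the start the aryl halide lies beside the complex and is not bound to Cu1, so the barrier holds its whole approach. The complex was taken as a singlet throughout.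

The forecaster saw the structures, the type of step, the method and a remark on the start, but no number. The forecaster took the copper for a fairly good donor, with the amidate nitrogen N4 pushing electron density into Cu1, and judged that the metal resisted reaching the trivalent state, which pointed to a costly step and an uphill end. The forecaster judged that the ring behaved like an ordinary aryl bromide, as the methyl group para to Br3 donated slightly and the thiohydantoin ring meta to it withdrew slightly. The tert-butyl groups seemed too far from the reaction site to matter. The top of the barrier was pictured as a concerted insertion of Cu1 into C2-Br3, and the stabilisation of the starting encounter was added to the climb, with nothing around the complex in the gas phase to help a polarised saddle. The forecaster reasoned that in the final form a strong Cu1-C2 bond came with a crowded, high-valent metal and that the lost aryl-bromine bond was only partly repaid, which placed that form uphill and made the saddle late.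

Now turn to the calculation. OrbMol v2 approximates ωB97M-V/def2-TZVPD, and a small network taught at that level on like steps corrected the electronic energies. Zero-point energy is left out of the electronic energies. The measure is gas-phase electronic energy, from the starting minimum. The complex faces a climb of 32.1 kcal/mol to the saddle point. Just one starting arrangement and conformer of the partners was followed. Counted from the start, the final form is 24.5 kcal/mol higher, and the final form needs 7.6 kcal/mol for the reverse step. How did the forecast fare on energy? The guess of 29.0 kcal/mol for the barrier was 3.1 kcal/mol too low. The guess for the end minus the start, 11.0 kcal/mol, ended up 13.5 kcal/mol too low.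

What about the geometry? Cu1-Br3 goes from 2.37 Å at the top of the barrier to 2.31 Å in the final form. At the top of the barrier Cu1-N4 is 1.96 Å, in the final form 1.88 Å. The angle C2-Cu1-Br3 is 61° at the top of the barrier and 88° in the final form, and the angle N4-Cu1-C2 is 95° at the top of the barrier and 85° in the final form. Now take the bond that breaks. C2-Br3 moves from 1.90 Å in the starting form to 2.24 Å at the top of the barrier and to 2.95 Å in the final form. The forecast of 2.25 Å for C2-Br3 in the transition structure was 0.01 Å too long. Finish with the bond from the metal to the aryl carbon. Cu1-C2 passes from 2.03 Å at the top of the barrier to 1.89 Å in the final form. On Cu1-C2 at the transition state the forecaster named 1.97 Å, which is 0.06 Å too short. One nitrogen of the chelating ligand is held only loosely by copper once this step has ended.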